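The question is this: the allyl group in `C=CC[B-](F)(F)[N+](=C(C)C)C1CC1` can shift over a boat or over a chair transition state, so how do the two paths compare, and what distinguishes their saddle points?

Both paths leave from the same reactant and arrive at the same product, `C=CCC(C)(C)N(B(F)F)C1CC1`, and the labelled reaction is the same for both: `C[C:5](C)=[N+:1](C1CC1)[B-:4](F)(F)[CH2:9][CH:6]=[CH2:3]>>C[C:5](C)([CH2:3][CH:6]=[CH2:9])[N:1](C1CC1)[B:4](F)F`. They differ by name and shape alone, one being the allyl shift over the boat and the other the allyl shift over the chair.

Reading the reactant comes next. N1 carries a formal positive charge and is double-bonded to C5, a carbon with two methyl groups. N1 also bears a cyclopropyl ring, and it is bonded to B4, which carries a formal negative charge. B4 holds two fluorine atoms and the allyl chain, bound through C9. From C9 the chain runs to C6, and C6 is double-bonded to the terminal carbon C3.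

Reading the product gives the changes. Both formal charges are gone. C5 now carries four single bonds, to N1, to its two methyl groups and to C3. B4 holds its two fluorine atoms and N1, and it has lost its carbon. The chain has therefore arrived at C5 through its other end, C3, and C9 has become a methylene end.

So C3-C5 forms and C9-B4 breaks. C6-C9 rises to a double bond, C3-C6 drops to a single bond, and N1-C5 drops to a single bond as well. The atoms N1, B4, C9, C6, C3 and C5 make up a ring of six atoms at each transition state. On one path they lie roughly as in the boat form of cyclohexane, and on the other roughly as in its chair form.

The open questions are these. How long are C3-C5 and C9-B4 at each transition state, and how far have they come there? How high is the barrier on each path, counted from the common reactant? Where do the two saddle points differ?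

For how far a bond has come, bond orders are Wiberg bond orders in the IAO basis, at B3LYP-D3(BJ)/def2-SVP.

Take the boat path first. Its saddle point shows C3-C5 at 2.13 Å and C9-B4 at 1.93 Å at the transition state of the allyl shift over the boat path. On average the two forming and breaking bonds stand at 45% of their change in bond order. At the transition state of the allyl shift over the boat path, C3-C5 and C9-B4 are about equally far along, and the calculation has a synchronicity of 1.00 at the transition state of the allyl shift over the boat path.

Now the chair path. The optimised structure has C3-C5 at 2.07 Å and C9-B4 at 1.84 Å at the transition state of the allyl shift over the chair path. On average the two forming and breaking bonds stand at 42% of their change in bond order. Its saddle point comes with a synchronicity of 0.87 at the transition state of the allyl shift over the chair path. On the position of the saddle points along the path, the transition state is central in both paths.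

Energies are the next matter. For these, the setting, unless another is named: electronic energy, ωB97M-V/def2-TZVP//B3LYP-D3(BJ)/def2-SVP, the gas phase, with a barrier measured from the reactant at its lowest located minimum. Going from the allyl shift over the chair path to the allyl shift over the boat path raises the barrier in electronic energy above the reactant at its lowest located minimum at ωB97M-V/def2-TZVP//B3LYP-D3(BJ)/def2-SVP in the gas phase by 7.7 kcal/mol, from 13.6 kcal/mol to 21.3 kcal/mol. In the verdict of the calculation, the allyl shift over the chair path is favoured over the allyl shift over the boat path, of the paths computed. As a second view of the same pair, the barrier in electronic energy above the reactant at its lowest located minimum at B3LYP-D3(BJ)/def2-SVP in the gas phase on the allyl shift over the boat path, 16.9 kcal/mol, is higher than that on the allyl shift over the chair path, 10.0 kcal/mol. The two ends of the paths are the same structures, and the computed result is that the reaction energy in electronic energy between the reactant and the product, each at its lowest located minimum at ωB97M-V/def2-TZVP//B3LYP-D3(BJ)/def2-SVP in the gas phase on the allyl shift over the chair path, -16.5 kcal/mol, and that on the allyl shift over the boat path, -16.7 kcal/mol, are about the same.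

What remains is the comparison of the saddle points, one question at a time. How far have the two bonds come on each path? The mean share of their change in bond order that the two forming and breaking bonds have made at the transition state of the allyl shift over the chair path, 42%, and that at the transition state of the allyl shift over the boat path, 45%, are about the same. What of the synchronicity? The synchronicity at the transition state of the allyl shift over the boat path, 1.00, is larger than that at the transition state of the allyl shift over the chair path, 0.87. And the distances? For the bond that forms, C3-C5 at the transition state of the allyl shift over the chair path, 2.07 Å, is shorter than that bond at the transition state of the allyl shift over the boat path, 2.13 Å. For the bond that breaks, C9-B4 at the transition state of the allyl shift over the chair path, 1.84 Å, is shorter than that bond at the transition state of the allyl shift over the boat path, 1.93 Å.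

Does the C9-B4 distance at the transition state go along with the barrier here?

In this pair the lower barrier in electronic energy above the reactant at its lowest located minimum at ωB97M-V/def2-TZVP//B3LYP-D3(BJ)/def2-SVP in the gas phase goes with the shorter C9-B4 distance at the transition state.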